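`CCO[C@H:3]1[O:1][CH:6]=[C:9]1C`

Let us start with the bonds that have to be made and broken at O1, C3, C6 and C9, and here is the reaction that names them: `CCO[C@H:3]1[O:1][CH:6]=[C:9]1C>>CCO/[CH:3]=[C:9](\C)[CH:6]=[O:1]`. What do you see on the left? The reactant is a four-membered ring of three carbons and one oxygen. Walk round it: O1 is bonded to C3 and C6, C6 carries a hydrogen and a double bond to C9, C9 carries a methyl group and is bonded to C3, and C3 carries the ethoxy group and a hydrogen. What do you see on the right? An open chain: the ethoxy group on C3, a double bond from C3 to C9, the methyl group on C9, and C6 and O1 as an aldehyde group on C9.

Nothing enters and nothing leaves, since reactant and product are isomers. What has to break? O1-C3 breaks, and that is the one bond lost. What has to be made? Look for a pair of atoms bonded on the right and apart on the left, and you find none: no new connection forms. The remaining work lies in the bond orders. O1-C6 rises to a double bond. C9-C3 rises to a double bond. C6-C9 drops to a single bond. Count the double bonds: the reactant has one, the product has two. Read along the chain, O1, C6, C9 and C3 carry a double bond at each end and a single bond in the middle.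

Where do the substituents end up? The ethoxy group stays on C3, the methyl group stays on C9, and the hydrogen on C6 becomes the aldehyde hydrogen. C3 is a stereocentre on the left and no stereocentre on the right. As drawn, the ethoxy and methyl groups stand on the same side of the double bond between C3 and C9.

All of this passes through one saddle point, with the ring at one end of the path and the open chain at the other. How high is that saddle point above the ring?

Energies are electronic, at B3LYP-D3(BJ)/def2-SVP; the barrier is counted from the minimum at the reactant end of the path; each number in a solvent rests on single points at the gas-phase geometries and is set against the gas phase; 0.5 kcal/mol or less counts as about the same. The calculation gives a barrier of 12.0 kcal/mol in the gas phase. In acetonitrile the conductor-like model lowers the barrier by 2.2 kcal/mol and SMD lowers it by 1.9 kcal/mol. In toluene the conductor-like model lowers the barrier by 1.2 kcal/mol and SMD lowers it by 0.8 kcal/mol. Acetonitrile leaves the barrier 1.0 kcal/mol below where toluene leaves it, both in the conductor-like model. The charges are IAO charges. The labelled atoms are the ring atoms as drawn, O1, C3, C6 and C9, and at them O1-C3 breaks, O1-C6 and C9-C3 rise to double bonds and C6-C9 drops to a single bond. At the transition state the labelled atoms bear 0.20 e more charge, signs aside, than at the reactant end of the path. Of every 100 steps computed alike whose labelled atoms bear over 0.10 e more charge, signs aside, at the transition state, acetonitrile in the conductor-like model lowers the barrier in 64, leaves it about the same in 20 and raises it in 16: this step is one of the 64 with the lower barrier; in SMD acetonitrile lowers this step's barrier.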